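On the left of `COC(OC)[C:5]([CH:8]=[CH2:2])=[N+:9]=[N-:6]>>COC(OC)[C:5]1=[CH:8][CH2:2][N:6]=[N:9]1`, C5 carries three groups: the dimethoxymethyl group, with its two methoxy groups on the carbon next to C5; the vinyl group, with one hydrogen on C8 and two on C2; and the diazo unit, with N9 joined to C5 and N6 at the end of the chain.

The step drawn here, read from left to right, is a 1,5-electrocyclisation of a vinyldiazo compound to a 3H-pyrazole.

What is each molecule? The reactant, `[CH2:2]=[CH:8][C:5](=[N+:9]=[N-:6])C(OC)OC`, is an open chain with a formal plus charge on N9 and a formal minus charge on N6. The product, `COC(OC)[C:5]1=[CH:8][CH2:2][N:6]=[N:9]1`, is a five-membered ring of C5, C8, C2, N6 and N9, with no formal charge on any atom.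

Which bond is new? C2-N6 forms, between the methylene end of the vinyl group and the end nitrogen of the diazo unit, and it closes the ring.

Which bonds are gone? No pair of bonded atoms comes apart as drawn. C2-C8 drops to a single bond. C8-C5 rises to a double bond. The double bond from C5 to N9 on the left is drawn as a single bond on the right.

Reaction energies are differences between the reactant and the product, each at its lowest located minimum; the comparison is of electronic energies in the gas phase; only the level of the energy changes: the geometries are those of B3LYP-D3(BJ)/def2-SVP.

For this step the calculation gives a reaction energy of -7.1 kcal/mol at B3LYP-D3(BJ)/def2-SVP and of -14.8 kcal/mol at ωB97M-V/def2-TZVP, a shift of -7.7 kcal/mol.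

In this class, with 97 steps counted, the shift has its median at -6.7 kcal/mol; -7.8 kcal/mol to -5.7 kcal/mol holds eight of ten; this step, one of those counted, lies inside that span.

Given a further step of the class, the class's rule gives its reaction energy at ωB97M-V/def2-TZVP as the one at B3LYP-D3(BJ)/def2-SVP less 6.7 kcal/mol; the margin is 1.1 kcal/mol, that span's farthest reach from its median; the margin tells how well the one level can stand in for the other in this class, not how accurate either is.

Worked on this step, -7.1 kcal/mol less 6.7 kcal/mol makes -13.8 kcal/mol; the value computed at ωB97M-V/def2-TZVP is -14.8 kcal/mol; 1.0 kcal/mol apart, inside the margin.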